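A: Start with `COc1cccc([C@H:9](C)/[CH:3]=[CH:6]\[CH:7]=[CH2:5])c1`. C9 carries a methyl group, a methoxyphenyl ring and the hydrogen H9, and it is joined to C3. From C3 a chain runs on through C6 and C7 to the methylene end C5. The methoxy group stands meta to C9 on the ring.

B: And the double bonds?

A: C3-C6 and C7-C5 are drawn double, and C9 and C7 stand cis on C3-C6.

B: What has to happen to them?

A: The step as drawn is `COc1cccc([C@H:9](C)/[CH:3]=[CH:6]\[CH:7]=[CH2:5])c1>>COc1cccc(/[C:9](C)=[CH:3]/[CH:6]=[CH:7]\[CH3:5])c1`. H9-C5 forms and H9-C9 breaks. C9-C3 rises to a double bond, as does C6-C7. C3-C6 drops to a single bond, as does C7-C5.

B: Where is the fork, if those bonds are common to both paths?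

A: In the product alkene. The EZ-alkenes path ends at `[CH3:5]/[CH:7]=[CH:6]\[CH:3]=[C:9](/C)c1cccc(OC)c1`, the ZZ-alkenes path at `[CH3:5]/[CH:7]=[CH:6]\[CH:3]=[C:9](\C)c1cccc(OC)c1`. On the new C9-C3 double bond, the EZ-alkenes product has the methyl group cis to C6 and the ring trans. The ZZ-alkenes product has the ring cis to C6 and the methyl group trans.

B: What would one guess from that alone?

A: The forecaster pictured H9 crossing the cis diene in a cyclic array. The forecaster reasoned that the group cis to C6 would point inward, into the tight position of that array. The forecaster thought that a methyl group would tolerate that position. The forecaster reasoned that a flat ring there would have to twist out of the plane of the forming double bond and would give up its conjugation. An outward ring should stay nearly coplanar and should feel no penalty. The forecaster expected that the EZ-alkenes path with its outward ring would have the lower barrier.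

B: Now the barriers.

A: Energies are given in electronic energy at ωB97M-V/def2-TZVP//B3LYP-D3(BJ)/def2-SVP in the gas phase and a barrier is counted from the reactant at its lowest located minimum, unless something else is named. The blind forecast that the EZ-alkenes path would have the lower barrier does not hold: the barrier in electronic energy above the reactant at its lowest located minimum at ωB97M-V/def2-TZVP//B3LYP-D3(BJ)/def2-SVP in the gas phase on the EZ-alkenes path, 37.6 kcal/mol, and that on the ZZ-alkenes path, 38.1 kcal/mol, are about the same.

B: How wide is the gap between them?

A: The barrier in electronic energy above the reactant at its lowest located minimum at ωB97M-V/def2-TZVP//B3LYP-D3(BJ)/def2-SVP in the gas phase of the ZZ-alkenes path and that of the EZ-alkenes path lie 0.5 kcal/mol apart, which counts as about the same. The EZ-alkenes path and the ZZ-alkenes path lie too close to name a winner.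

B: Then the transition states. Where does H9 stand between C9 and C5?

A: H9-C5 at the EZ-alkenes transition state, 1.44 Å, and H9-C9, 1.42 Å, are about the same. H9-C5 at the ZZ-alkenes transition state, 1.45 Å, and H9-C9, 1.45 Å, are about the same. For what comes next, by bond order is meant the Wiberg bond order in the IAO basis, by charge the IAO charge, at B3LYP-D3(BJ)/def2-SVP.

B: And the progress of the two bonds to H9?

A: H9-C9 and H9-C5 are about equally far along at the EZ-alkenes transition state, and at the ZZ-alkenes transition state, H9-C9 and H9-C5 are about equally far along.

B: Where does the saddle point lie along each path?

A: The transition state is central in both paths.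

B: Does anything at the saddle point tell the paths apart?

A: Distances and charges stand side by side, and the two paths are about the same in the H9-C5 distance, the H9-C9 distance, the charge on H9, the charge on C9 and the charge on C5, all at the transition state.

B: What about the step as a whole, from start to end?

A: Across the whole step, the reaction energy in electronic energy between the reactant and the product, each at its lowest located minimum at ωB97M-V/def2-TZVP//B3LYP-D3(BJ)/def2-SVP in the gas phase on the EZ-alkenes path, -4.4 kcal/mol, and that on the ZZ-alkenes path, -4.8 kcal/mol, are about the same.

B: And the barriers at the level of the geometries?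

A: The barrier in electronic energy above the reactant at its lowest located minimum at B3LYP-D3(BJ)/def2-SVP in the gas phase on the EZ-alkenes path, 33.2 kcal/mol, and that on the ZZ-alkenes path, 33.7 kcal/mol, are about the same.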